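`N[C:7](=O)[O:5]C[CH:4]=[CH2:6]`

The bonds to be made and broken, C7-C6, C4-O5 and C7-O5, all stand in the drawn reaction `N[C:7](=O)[O:5]C[CH:4]=[CH2:6]>>N[C:7](=O)[CH2:6][CH:4]1C[O:5]1`. Sorted by what happens to the bonds, this step stands with steps that start from one molecule, from a public data set, recomputed alike, in which likewise a carbon-carbon bond forms, a carbon-oxygen bond forms, a carbon-oxygen bond breaks and a carbon-carbon double bond becomes a single bond. In the steps of one class the same bonds change and the same ones share an atom; the members have at most 10 non-hydrogen atoms.

The starting material, `[CH2:6]=[CH:4]C[O:5][C:7](N)=O`, is allyl carbamate. Its carbonyl carbon C7 carries an amino group, a doubly bonded oxygen and the singly bonded oxygen O5. From O5 the chain runs through an unlabelled methylene carbon to C4, the inner carbon of a terminal double bond, and C6 is the methylene end of that double bond. C4 bears one hydrogen and C6 bears two. In this step C7-O5 breaks, which parts the carbonyl carbon from the oxygen of the allyl chain. C7-C6 forms and ties the carbonyl carbon to the terminal alkene carbon. C4-O5 forms and ties that same oxygen to the inner alkene carbon. C4-C6 drops to a single bond. At the saddle point the reacting atoms C4, O5, C7 and C6 form a ring of four atoms. The product, `N[C:7](=O)[CH2:6][CH:4]1C[O:5]1`, is an epoxide: its new ring of three atoms is closed by O5 on C4. C4 bears the side chain through C6, now a methylene group, and C7 ends that chain as a primary amide.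

Barriers from the minimum at the reactant end of the path, in electronic energy, in the gas phase, on geometries optimised at B3LYP-D3(BJ)/def2-SVP. 82.6 kcal/mol at M06-2X/def2-TZVP, 79.0 kcal/mol at ωB97M-V/def2-TZVP: this step's barrier moves by -3.6 kcal/mol between the two. Of its class 125 steps are computed alike: for them that move has a median of -2.7 kcal/mol, and eight of ten lie between -3.8 kcal/mol and -1.8 kcal/mol: this step lies inside that span. The barrier at ωB97M-V/def2-TZVP of a next step computed alike is estimated by its barrier at M06-2X/def2-TZVP with the class's median added, give or take 1.1 kcal/mol: eight of ten or more of the counted steps lay inside. With nothing added this step's barrier at M06-2X/def2-TZVP lies 3.6 kcal/mol from the one at ωB97M-V/def2-TZVP; the class's median brings it to 79.9 kcal/mol, which is 0.9 kcal/mol off: within the allowance. The 125 steps counted include this step.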